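What barrier does the calculation give for the step `N#C[C@@H]1[C@@H](Cl)[C@H:4]2[CH:9]=[CH:2][C@@H:1]1[C:8](=O)[O:5]2>>O=[C:8]=[O:5].N#C[C@@H]1[C@@H](Cl)[CH:4]=[CH:9][CH:2]=[CH:1]1` at each level of theory on hand, and how far does each number differ from the one at the level of the geometry?

The answer begins with the drawing. C1 carries the carbonyl carbon C8 and stands next to the ring carbon that bears the cyano group. C4 carries the ring oxygen O5 and stands next to the ring carbon that bears the chlorine. C2 and C9 are the two carbons of the double bond between them, with C2 on C1 and C9 on C4. C8 and O5 are joined to each other and form a bridge across the six-membered carbon ring. On the right of the arrow, that bridge stands alone as carbon dioxide, and the six-membered ring holds two double bonds.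

The step drawn here, read from left to right, is a retro-Diels-Alder loss of carbon dioxide from the bicyclic adduct of a 2-pyrone and an alkene.

Two bonds must break, C1-C8 and C4-O5. C1-C2 rises to a double bond. C9-C4 rises to a double bond. C2-C9 drops to a single bond. O5-C8 rises to a double bond.

The saddle point and the minima on both sides were optimised at B3LYP-D3(BJ)/def2-SVP, and every other level here is a single point on those geometries. What barrier does each level give for this one saddle point? What reaction energy does each level give? In which direction, and by how much, does each barrier differ from the barrier at the level of the geometry?

One convention comes into play here: unless something else is named, barriers are counted from the reactant at its lowest located minimum and given in electronic energy, in the gas phase, at B3LYP-D3(BJ)/def2-SVP. The optimised structures yield a barrier of 32.5 kcal/mol in electronic energy above the reactant at its lowest located minimum at B3LYP-D3(BJ)/def2-SVP in the gas phase. The single point that comes next in the series brings a barrier of 36.3 kcal/mol in electronic energy above the reactant at its lowest located minimum at PBE0-D3(BJ)/def2-TZVP//B3LYP-D3(BJ)/def2-SVP in the gas phase. The remaining single point shows a barrier of 37.8 kcal/mol in electronic energy above the reactant at its lowest located minimum at ωB97X-D/def2-TZVP//B3LYP-D3(BJ)/def2-SVP in the gas phase.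

Now the reaction energies. The optimised minima yield a reaction energy that comes to -6.5 kcal/mol in electronic energy between the separate, relaxed molecules of the two sides at B3LYP-D3(BJ)/def2-SVP in the gas phase. The next single point brings a reaction energy that comes to -3.8 kcal/mol in electronic energy between the separate, relaxed molecules of the two sides at PBE0-D3(BJ)/def2-TZVP//B3LYP-D3(BJ)/def2-SVP in the gas phase. The remaining one shows a reaction energy that comes to -9.2 kcal/mol in electronic energy between the separate, relaxed molecules of the two sides at ωB97X-D/def2-TZVP//B3LYP-D3(BJ)/def2-SVP in the gas phase.

That leaves the difference between each single point and the level of the geometry, taken in the same order. From B3LYP-D3(BJ)/def2-SVP to PBE0-D3(BJ)/def2-TZVP//B3LYP-D3(BJ)/def2-SVP the barrier, counted from the reactant at its lowest located minimum, rises by 3.8 kcal/mol; both barriers are in electronic energy in the gas phase. From B3LYP-D3(BJ)/def2-SVP to ωB97X-D/def2-TZVP//B3LYP-D3(BJ)/def2-SVP the barrier, counted from the reactant at its lowest located minimum, rises by 5.3 kcal/mol; both barriers are in electronic energy in the gas phase.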